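A: First glance at the structures: `O=[N+]([O-])c1cccc(/[CH:4]=[CH:8]/[CH2:6][B:5](F)F)c1>>O=[N+]([O-])c1cccc([C@@H:4]([CH:8]=[CH2:6])[B:5](F)F)c1`. The forecaster pictured the empty p orbital on B5 reaching toward the alkene as B5-C6 stretched.

B: What does the drawing itself fix?

A: B5 sits on C6 on the left of the arrow and on C4 on the right. So B5-C4 forms and B5-C6 breaks. The double bond stands between C4 and C8 on the left and between C8 and C6 on the right. On the left C6 is a methylene end, and on the right it is the terminal carbon of a vinyl group. The nitrophenyl ring stays on C4, and the two fluorines stay on B5. On the right C4 is a stereocentre.

B: And the name of the step?

A: The step drawn here, read from left to right, is a 1,3-borotropic shift of an allylboron compound.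

B: How high did the forecaster put the climb, and on what grounds?

A: The forecaster reasoned that the two fluorines would donate lone-pair density into the empty p orbital of B5. It concluded that boron would be a weaker acceptor than one carrying alkyl groups, and that the bridging contact would be weaker and the barrier higher.

B: Where along the path would it place the transition state?

A: The forecaster argued that the ring would lose its conjugation with the double bond on the way to the product. It reasoned that the nitro group would disfavour positive character at C4 in the transition state. The forecaster concluded that the product would be less stable than the reactant, and that the transition state would be late.

B: And the two lengths that change?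

A: The forecaster pictured boron bridging C4 and C6 with both partial bonds stretched. A late transition state should leave the forming bond to C4 somewhat shorter than the breaking bond to C6.

B: Then to the calculation. How high is the climb, and does one functional speak or several?

A: Several, all on the same structures. Unless something else is named, an energy here is an electronic energy at ωB97M-V/def2-TZVP on geometries from B3LYP-D3(BJ)/def2-SVP in the gas phase, and a barrier is counted from the reactant at its lowest located minimum. Keeping the structures of the saddle point and of the minima on both sides as B3LYP-D3(BJ)/def2-SVP gave them, the barrier in electronic energy above the reactant at its lowest located minimum in the gas phase is 32.9 kcal/mol at B3LYP-D3(BJ)/def2-SVP, 33.9 kcal/mol at B3LYP-D3(BJ)/6-31G(d), 30.7 kcal/mol at PBE0-D3(BJ)/def2-TZVP, 30.8 kcal/mol at ωB97X-D/def2-SVP and 32.2 kcal/mol at ωB97M-V/def2-TZVP. The blind forecast of 25.0 kcal/mol for the barrier in electronic energy above the reactant at its lowest located minimum at ωB97M-V/def2-TZVP//B3LYP-D3(BJ)/def2-SVP in the gas phase came out 7.2 kcal/mol too low.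

B: What stands at the other end of the step?

A: The balance between the two sides is a reaction energy in electronic energy between the separate, relaxed molecules of the two sides at ωB97M-V/def2-TZVP//B3LYP-D3(BJ)/def2-SVP in the gas phase that comes to 5.8 kcal/mol.

B: Does a continuum medium shift the height?

A: Three models were tried on the same structures. Going from the gas phase to a conductor-like polarizable continuum model of acetonitrile at B3LYP-D3(BJ)/def2-SVP, in electronic energy, lowers the barrier, counted from the reactant at its lowest located minimum, by 1.8 kcal/mol. With the density-based model, going from the gas phase to the SMD (solvation model based on density) continuum model of acetonitrile at B3LYP-D3(BJ)/def2-SVP, in electronic energy, lowers the barrier, counted from the reactant at its lowest located minimum, by 1.6 kcal/mol. For the other solvent, going from the gas phase to the SMD (solvation model based on density) continuum model of toluene at B3LYP-D3(BJ)/def2-SVP, in electronic energy, moves the barrier, counted from the reactant at its lowest located minimum, by 0.6 kcal/mol, which counts as about the same.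

B: Is there any stop along the way?

A: The path has a single stage.

B: Take the forming bond now.

A: The path ends with B5-C4 measuring 1.58 Å at the product end of the path. The optimised saddle structure has B5-C4 measuring 1.82 Å at the transition state. The forecast of 1.97 Å for B5-C4 came out 0.15 Å too long, which counts as a hit.

B: And the breaking bond?

A: The path opens with B5-C6 measuring 1.57 Å at the reactant end of the path. The saddle structure has B5-C6 measuring 1.87 Å at the transition state. The forecast of 2.08 Å for B5-C6 came out 0.21 Å too long.

B: How far have the bonds come at that point?

A: The charges are IAO charges and the bond orders are of Wiberg's kind, in the IAO basis, at B3LYP-D3(BJ)/def2-SVP. The computed structure carries B5-C4 with a bond order of 0.52 at the transition state and B5-C6 with a bond order of 0.49. In the carbon chain stand C6-C8 with a bond order of 1.32 and C8-C4 with a bond order of 1.21. B5-C4 stands at 55% of its change in bond order, and B5-C6 stands at 50% of its change in bond order. On average the two forming and breaking bonds stand at 52% of their change in bond order, with a synchronicity of 0.95 at the transition state.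

B: And the look of the transition state?

A: The blind forecast that the transition state would be late does not hold: this is a central transition state.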